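In `CCC[C@@H]1C[C@:7]2(C)[N:3]=[CH:9][C@H:2]1[N:6]=[N:5]2>>CCC[C@@H]1C[C:7](C)=[N:3][CH:9]=[CH:2]1.[N:6]#[N:5]`, the bridgehead C7 carries a methyl group and a methylene neighbour, and the bridgehead C2 carries a hydrogen and stands next to the ring carbon that bears the propyl group. Three bridges of two atoms each join C7 and C2. One runs from C7 through N3 to C9 and on to C2, with a double bond between N3 and C9 and a hydrogen on C9. A second runs from C7 through N5 to N6 and on to C2, with a double bond between the two nitrogens. The third is the saturated carbon pair: the methylene group on C7 and the propyl-bearing carbon on C2. Any two bridges close a six-membered ring with the bridgeheads. The two nitrogens of the second bridge leave as dinitrogen, and for that C7-N5 and N6-C2 break. C7 and C2 each lose a neighbour. The bridge through N3 and C9 takes up the change: C7-N3 rises to a double bond, C2-C9 rises to a double bond, and C9-N3 drops to a single bond. What remains is the six-membered ring of `CCC[C@H]1[CH:2]=[CH:9][N:3]=[C:7](C)C1`, in which C7, N3, C9 and C2 form a chain of alternating double and single bonds. The methyl and propyl groups keep their places, and the propyl-bearing carbon is the one stereocentre left. Read backwards, the step adds dinitrogen across C7 and C2, the ends of that four-atom chain.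

Energies are electronic, at B3LYP-D3(BJ)/def2-SVP; the barrier is counted from the minimum at the reactant end of the path; each number in a solvent rests on single points at the gas-phase geometries and is set against the gas phase; 0.5 kcal/mol or less counts as about the same. The calculation gives the loss of dinitrogen from this bicycle a barrier of 7.3 kcal/mol in the gas phase. For acetonitrile, the conductor-like model raises the barrier by 1.8 kcal/mol; SMD raises it by 2.2 kcal/mol. For toluene, the conductor-like model raises the barrier by 1.0 kcal/mol; SMD raises it by 1.0 kcal/mol. Acetonitrile leaves the barrier 0.8 kcal/mol above where toluene leaves it, both in the conductor-like model. The charges are IAO charges. The labelled atoms are the bridgeheads C7 and C2, the nitrogens N5 and N6 of the bridge that leaves, and N3 and C9 of the bridge that stays: C7-N5 and N6-C2 break, C7-N3 and C2-C9 rise to double bonds, N5-N6 becomes the triple bond of dinitrogen, and C9-N3 drops to a single bond. Signs aside, the labelled atoms bear about as much charge at the transition state as at the reactant end of the path. Of every 100 steps computed alike whose labelled atoms bear about as much charge, signs aside, at the transition state, acetonitrile in the conductor-like model lowers the barrier in 51, leaves it about the same in 33 and raises it in 16: this step is one of the 16 with the higher barrier; in SMD acetonitrile raises this step's barrier.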